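`C1CCC([C:9](=[O:8])[SiH3:2])C1`

Three groups sit on C9 in the reactant of `C1CCC([C:9](=[O:8])[SiH3:2])C1>>C1CCC([C:9][O:8][SiH3:2])C1`: the oxygen O8, held by a double bond; a silyl group, bonded through Si2; and a cyclopentyl group, bonded through a ring carbon. As drawn, from left to right, this step is a 1,2-shift of silicon from carbon to oxygen in an acylsilane.

The reactant, `[O:8]=[C:9]([SiH3:2])C1CCCC1`, is a carbonyl compound in which C9 carries no hydrogen and is bonded directly to silicon. O8 is a terminal oxygen, bonded to C9 alone. Si2 has four neighbours: C9 and three hydrogens. The ring carbon next to C9 bears one hydrogen, and its bond to C9 is drawn on both sides of the reaction. The carbocycle is a saturated five-membered ring with a single substituent, and it is drawn alike in reactant and product. Neither molecule carries a formal charge.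

Three bonds change, all among C9, O8 and Si2. Si2-O8 forms, as a new bond. Si2-C9 breaks. C9-O8 drops to a single bond. The three hydrogens on silicon stay in place, and so does the ring.

The product, `[SiH3:2][O:8][C:9]C1CCCC1`, is an open chain of ring carbon, C9, O8 and Si2, and the silyl group now stands on oxygen. O8 now bears two single bonds, one to C9 and one to Si2. C9 now bears two bonds in all, one to O8 and one to the ring carbon.

Barriers from the reactant at its lowest located minimum, in electronic energy, in the gas phase, on geometries optimised at B3LYP-D3(BJ)/def2-SVP. +1.6 kcal/mol: by so much this step's barrier moves from B3LYP/def2-SVP, 36.0 kcal/mol, to B3LYP-D3(BJ)/def2-SVP, 37.6 kcal/mol. Its class, 77 steps computed alike, has a median of +1.4 kcal/mol for that change, with eight of ten from +0.6 kcal/mol to +2.1 kcal/mol: this step lies inside that span. For a next step of this class computed alike: add the class's median to the barrier at B3LYP/def2-SVP and allow for 0.8 kcal/mol: in eight of ten or more of these steps the sum lay that near the barrier at B3LYP-D3(BJ)/def2-SVP. On this step itself 36.0 kcal/mol with the median added gives 37.4 kcal/mol, 0.2 kcal/mol from the 37.6 kcal/mol at B3LYP-D3(BJ)/def2-SVP: within that allowance; without the median added the miss is 1.6 kcal/mol; this step is itself among the 77 steps counted.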